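`CC[C:6](C)=[N+:8]=[N-:1].C1[CH:2]=[CH:9]1`

A methyl and an ethyl group sit on C6, the diazo carbon of `CC[C:6](C)=[N+:8]=[N-:1]`. C6 is doubly bonded to N8, which carries the positive formal charge, and N8 is doubly bonded to the terminal atom N1, which carries the negative one. The other molecule, the cyclopropene `C1[CH:2]=[CH:9]1`, is a ring of three carbon atoms: C2 and C9 share the double bond, each bears one hydrogen, and a methylene group links them. The diazo unit adds across that double bond: the new bond C6-C2 forms and the new bond N1-C9 forms, C6-N8 drops to a single bond, and C2-C9 drops to a single bond. The product `CC[C@:6]1(C)[N:8]=[N:1][C@@H:9]2C[C@H:2]12` contains a new ring of five atoms, made up of C6, N8, N1, C9 and C2, and the formal charges are gone; C6 now bears the methyl group, the ethyl group, N8 and C2.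

39 reactions that we have computed ourselves make up a card (the numbers of one class's reactions, counted together) of this reaction's class: each is, as drawn, a 1,3-dipolar cycloaddition of a diazo compound to an alkene; without exception they pair a diazo compound with an (E)-1,2-disubstituted alkene, a (Z)-1,2-disubstituted or trisubstituted alkene, a cyclopropene, or a doubly activated cyclic alkene; they have 9 to 12 non-hydrogen atoms in all. A barrier counts from the separated molecules; all energies are electronic, at ωB97M-V/def2-TZVP//B3LYP-D3(BJ)/def2-SVP in the gas phase. The barriers on the card centre on a median of 10.6 kcal/mol and, for eight of ten, stay between 6.7 kcal/mol and 15.2 kcal/mol. As an estimate for a member left out, the median of the others has a mean absolute error of 2.9 kcal/mol; for 38% of the members it lies within two kcal/mol. For this reaction, left out of the count, the card says 10.9 kcal/mol. This reaction's barrier from the calculation itself is 5.9 kcal/mol. Against the card's middle eight tenths this barrier lies under the span's lower end. By 5.0 kcal/mol the estimate is too high: a miss larger than the card's mean error, 2.9 kcal/mol. At the saddle point, C6-C2 measures 2.13 Å to 2.32 Å in eight of ten of the card's reactions, 2.21 Å by the card's estimate and 2.32 Å in the calculation; N1-C9 measures 2.16 Å to 2.43 Å in eight of ten of the card's reactions, 2.30 Å by the card's estimate and 2.43 Å in the calculation.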